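`Br[C:8]#[N+:6][O-:3].C[C:9](C)=[CH2:7]`

Student: When somebody quotes the barrier of this cycloaddition, which number is meant?

Tutor: Look at the ring of five atoms in which the bonds change: O3, N6 and C8 of `[O-:3][N+:6]#[C:8]Br`, and C7 and C9 of `[CH2:7]=[C:9](C)C`. C8-C7 forms and O3-C9 forms, and the product `C[C:9]1(C)[CH2:7][C:8](Br)=[N:6][O:3]1` is a ring with the bromine on C8 and both methyl groups on C9. C7-C9 drops to a single bond, and C8-N6 drops from a triple to a double bond. There is one saddle point here. How high does it lie, in which kind of energy, and counted from where?

A convention comes before any energy: what follows is electronic energy at ωB97M-V/def2-TZVP on geometries from B3LYP-D3(BJ)/def2-SVP in the gas phase wherever nothing else is named, with each barrier counted from the separated molecules. For the bare climb the calculation gives a 9.9 kcal/mol barrier in electronic energy above the separated molecules at ωB97M-V/def2-TZVP//B3LYP-D3(BJ)/def2-SVP in the gas phase.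

Now we go through the kinds of energy in turn. With the vibrational ground level included, the saddle point shows a 10.4 kcal/mol barrier in electronic energy with zero-point energy above the separated molecules at ωB97M-V/def2-TZVP//B3LYP-D3(BJ)/def2-SVP in the gas phase. The enthalpy of activation is the difference in heat content between the transition state and its reference, thermal terms included. As for its size, going from electronic energy to enthalpy at B3LYP-D3(BJ)/def2-SVP in the gas phase moves the barrier, counted from the separated molecules, by 0.1 kcal/mol, which counts as about the same. What does the free energy do? The computed value is a 21.5 kcal/mol barrier in free energy (harmonic, 1 atm) above the separated molecules at ωB97M-V/def2-TZVP//B3LYP-D3(BJ)/def2-SVP in the gas phase. Seen as a step, going from electronic energy to free energy (harmonic, 1 atm) at B3LYP-D3(BJ)/def2-SVP in the gas phase raises the barrier, counted from the separated molecules, by 11.6 kcal/mol. Treating the low modes in another way leads to a 21.4 kcal/mol barrier in free energy (low modes after Grimme, 1 atm) above the separated molecules at ωB97M-V/def2-TZVP//B3LYP-D3(BJ)/def2-SVP in the gas phase. Changing the standard state as well leaves a 19.5 kcal/mol barrier in free energy (low modes after Grimme, 1 M) above the separated molecules at ωB97M-V/def2-TZVP//B3LYP-D3(BJ)/def2-SVP in the gas phase.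

The other question is the starting point of the count. The two partners can meet in a complex on the way to the saddle point, and that complex is a zero of its own. From it the same saddle point stands as a 14.0 kcal/mol barrier in electronic energy above the complex of the two partners at ωB97M-V/def2-TZVP//B3LYP-D3(BJ)/def2-SVP in the gas phase. In free energy this zero yields a 16.4 kcal/mol barrier in free energy (harmonic, 1 atm) above the complex of the two partners at ωB97M-V/def2-TZVP//B3LYP-D3(BJ)/def2-SVP in the gas phase. How far apart do the two zeros lie on the level of the geometries? There, counted from the complex of the two partners the barrier in electronic energy at B3LYP-D3(BJ)/def2-SVP in the gas phase is 6.0 kcal/mol higher than counted from the separated molecules. The depth of the complex is no sharp number here: in a double-zeta basis close partners borrow each other's basis functions, and that lowers both the complex and the transition state by a few kcal/mol against the separated molecules.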